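Notes on a pair, structures first. Trimethylsilyl member: `C=C/[CH:7]=[C:2]([Si](C)(C)C)\[CH:9]=[CH:3]/[CH3:4]>>C=C[CH2:7]/[C:2]([Si](C)(C)C)=[CH:9]\[CH:3]=[CH2:4]`. Ethyl member: `C=C/[CH:7]=[C:2](CC)\[CH:9]=[CH:3]/[CH3:4]>>C=C[CH2:7]/[C:2](CC)=[CH:9]\[CH:3]=[CH2:4]`. One class holds both reactions shown: taken from left to right as drawn, either one is a [1,5]-sigmatropic hydrogen shift.

One change separates the two drawings: the trimethylsilyl member has a trimethylsilyl group on C2, and the ethyl member has an ethyl group there.

Left-hand side: an open chain of seven carbons with three carbon-carbon double bonds. C4 is a methyl end that holds H4, C7 is a chain carbon with one hydrogen, and a vinyl end is attached to C7. Right-hand side: the seven-carbon chain again with three carbon-carbon double bonds, but C4 is now a terminal methylene, and C7 is a methylene that holds the former H4 and the vinyl end.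

Bond changes, left to right: H4-C7 forms and H4-C4 breaks. C4-C3 rises to a double bond, and so does C9-C2. C3-C9 drops to a single bond, and so does C2-C7.

The changed group sits directly on C2 on each side, and C2 is an atom whose bonds change. On each side C2 is next to C7, the carbon that carries H4 on the right, and C4 is further off, with C9 and C3 between it and C2.

A difference of 1.0 kcal/mol or less is too close to call; above that, the lower reaction energy is the more negative or less positive one; neither kind of energy has structures of its own: structures and harmonic frequencies are those of B3LYP-D3(BJ)/def2-SVP; only the kind of energy changes; level and medium stay B3LYP-D3(BJ)/def2-SVP and the gas phase; right-hand side less left-hand side, taken between the reactant and the product, each at its lowest located minimum: that is either member's reaction energy; in the zero-point-corrected energy each molecule's electronic energy is raised by the zero-point energy of its harmonic vibrations. The reaction energies in electronic energy are 5.6 kcal/mol (the trimethylsilyl member) and 4.3 kcal/mol (the ethyl member), so that the ethyl member lies 1.3 kcal/mol lower. Taken in the zero-point-corrected energy, the reaction energy is 5.8 kcal/mol in the trimethylsilyl member's case and 4.4 kcal/mol in the ethyl member's, so that the ethyl member lies 1.4 kcal/mol lower. Run the ethyl member's reaction forwards and the trimethylsilyl member's backwards, on paper: the energy of that exchange is the ethyl member's reaction energy less the trimethylsilyl member's. The trimethylsilyl member's reaction energy shifts by +0.2 kcal/mol between electronic energy and the zero-point-corrected energy; the ethyl member's shifts by +0.1 kcal/mol; the difference between the two changes by 0.1 kcal/mol, from -1.3 kcal/mol to -1.4 kcal/mol. For 146 pairs from 105 reactions of the class, by size, reaction energies shift by 0.2 kcal/mol in the median and differences change by 0.1 kcal/mol; eight in ten differences change by no more than 0.2 kcal/mol; ranking is possible in electronic energy for 81 pairs: in the zero-point-corrected energy the ranking comes out the same in 74, opposite in none, too close to call in 7; this pair is part of that count. Looking ahead to the next pair of this class, take the difference as it stands in electronic energy and use that value in the zero-point-corrected energy: eight pairs out of ten stay within 0.2 kcal/mol; in 74 of the 81 ranked pairs the lower member stays the same; the 0.1 kcal/mol of a difference compares with 0.2 kcal/mol for a reaction energy on its own: at least double; whether the harmonic treatment is right in itself, these counts do not say. This pair's own difference changes by 0.1 kcal/mol between the two settings, within the rule's 0.2 kcal/mol; the ethyl member stays the lower member, in electronic energy and in the zero-point-corrected energy.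

How often such an estimate holds was counted on some computed cases of the class; for further cases it may hold less often.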